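Start with the two molecules as drawn. The azide `C[Si](C)(C)[N:8]=[N+:3]=[N-:4]` carries a trimethylsilyl group on N8; N3 sits in the middle of the chain with a formal positive charge, and N4 is the free end with a formal negative charge. The alkene `COC[CH:7]=[CH2:6]` has a plain methylene end, C6, and an inner carbon, C7, which bears the methoxymethyl group. Both partners have two different ends. The azide can therefore be laid across the double bond in two ways, and each way closes a five-membered ring that holds three nitrogens and two carbons.

In the substituted carbon at terminal nitrogen path, `C[Si](C)(C)[N:8]=[N+:3]=[N-:4].COC[CH:7]=[CH2:6]>>COC[C@H:7]1[N:4]=[N:3][N:8]([Si](C)(C)C)[CH2:6]1`, N4-C7 forms and N8-C6 forms. The product `COC[C@@H]1CN([Si](C)(C)C)N=N1` has the silyl-bearing nitrogen next to the ring methylene, and the carbon with the methoxymethyl group next to the nitrogen-nitrogen double bond. In the substituted carbon at substituted nitrogen path, `C[Si](C)(C)[N:8]=[N+:3]=[N-:4].COC[CH:7]=[CH2:6]>>COC[C@H:7]1[N:8]([Si](C)(C)C)[N:3]=[N:4][CH2:6]1`, N8-C7 forms and N4-C6 forms. Its product `COC[C@@H]1CN=NN1[Si](C)(C)C` has the silyl group and the methoxymethyl group on neighbouring ring atoms. In either drawing the double bond of the alkene and the N8-N3 double bond of the azide each drop to a single bond, and the reacting atoms form a ring of five atoms at the transition state.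

That leaves several things open. How high is each barrier? How does the ring closure look at each saddle point, and where along the way does it sit? Do the two alkene carbons carry different charges in the two arrangements? Which ring product lies where in energy?

The saddle points come before the energies. A note on terms: the bond orders are of Wiberg's kind, in the IAO basis and the charges are IAO charges, at B3LYP-D3(BJ)/def2-SVP. As for the place on the path, the transition state is early in both paths. Going through the usual descriptors one by one, the two paths are about the same in the mean share of their change in bond order that the two forming bonds have made, the charge on N8, the charge on N4 and the synchronicity, all at the transition state. What does differ between the two arrangements is the pair of alkene carbons. One arrangement shows -0.25 e on C6 at the transition state of the substituted carbon at terminal nitrogen path and -0.16 e on C7. The other arrangement has -0.11 e on C7 at the transition state of the substituted carbon at substituted nitrogen path and -0.29 e on C6.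

Now the heights. For everything below, energies are given in electronic energy at ωB97M-V/def2-TZVP//B3LYP-D3(BJ)/def2-SVP in the gas phase, unless something else is named, and a barrier is counted from the separated molecules. Setting the two climbs side by side, the barrier in electronic energy above the separated molecules at ωB97M-V/def2-TZVP//B3LYP-D3(BJ)/def2-SVP in the gas phase on the substituted carbon at terminal nitrogen path, 22.3 kcal/mol, and that on the substituted carbon at substituted nitrogen path, 22.1 kcal/mol, are about the same. For the gap itself, the barrier in electronic energy above the separated molecules at ωB97M-V/def2-TZVP//B3LYP-D3(BJ)/def2-SVP in the gas phase of the substituted carbon at substituted nitrogen path and that of the substituted carbon at terminal nitrogen path lie 0.2 kcal/mol apart, which counts as about the same. On the question of a choice between the two orientations, the substituted carbon at substituted nitrogen path and the substituted carbon at terminal nitrogen path lie too close to name a winner.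

What about the products, where the two groups end up either apart or side by side on the ring? In the computed energies of the two rings, the reaction energy in electronic energy between the separate, relaxed molecules of the two sides at ωB97M-V/def2-TZVP//B3LYP-D3(BJ)/def2-SVP in the gas phase on the substituted carbon at substituted nitrogen path, -27.4 kcal/mol, is lower than that on the substituted carbon at terminal nitrogen path, -25.3 kcal/mol.

One more check is how the barriers look at the level used for the geometries themselves. There, the barrier in electronic energy above the separated molecules at B3LYP-D3(BJ)/def2-SVP in the gas phase on the substituted carbon at terminal nitrogen path, 16.6 kcal/mol, and that on the substituted carbon at substituted nitrogen path, 16.5 kcal/mol, are about the same.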